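`OC[C@H]1C[C@H:4]1[OH:7]`

What barrier does the calculation give for this cyclopropanol giving off dihydrogen, and what does that say for a next step of its class?

H4-H7 forms, C4-H4 breaks and O7-H7 breaks in this reaction: `OC[C@H]1C[C@H:4]1[OH:7]>>[H][H].OC[C@H]1C[C:4]1=[O:7]`.

A hydrogen-hydrogen bond forms, a carbon-hydrogen bond breaks, a hydrogen-oxygen bond breaks and a carbon-oxygen single bond becomes a double bond: this pattern the step shares with the other members of its class, steps that start from one molecule, all from two public data sets, all recomputed alike.

For the class it counts which bonds change and which of them share an atom, nothing else in the molecule; no member has more than 9 non-hydrogen atoms.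

The reactant `OC[C@H]1C[C@H:4]1[OH:7]` is a cyclopropanol: a three-membered carbon ring with a hydroxyl group on C4, a hydroxymethyl group on one ring neighbour of C4, and a methylene group as the other ring neighbour. C4 bears H4 and O7 beside its two ring bonds, and O7 bears H7. The two hydrogens that leave therefore stand on directly bonded atoms, one on carbon and one on oxygen. H4 and H7 bond to each other and depart as one molecule, `[H][H]`. At the saddle point the reacting atoms C4, O7, H7 and H4 form a ring of four atoms. The other product, `[O:7]=[C:4]1C[C@@H]1CO`, is a cyclopropanone: C4-O7 rises to a double bond, C4 bears no hydrogen, and O7 is a carbonyl oxygen. C4 is a stereocentre in the reactant and is none in this product, where the ring carbon with the hydroxymethyl group remains the one stereocentre.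

Gas phase, electronic energies, barriers from the minimum at the reactant end of the path; the geometries come from B3LYP-D3(BJ)/def2-SVP.

Between B3LYP-D3(BJ)/def2-SVP and ωB97M-V/def2-TZVP this step's barrier moves by +2.5 kcal/mol: from 93.3 kcal/mol to 95.8 kcal/mol.

That move has a median of +2.6 kcal/mol in its class (106 steps computed alike) and runs from +1.9 kcal/mol to +5.4 kcal/mol in eight of ten: this step lies inside that span.

Here the allowance outweighs the class's median move, +2.6 kcal/mol; for a next step of this class computed alike, add the class's median to its barrier at B3LYP-D3(BJ)/def2-SVP and allow 2.8 kcal/mol either way for the barrier at ωB97M-V/def2-TZVP: in the class itself that held for eight of ten or more of the steps.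

Taken as it is, this step's barrier at B3LYP-D3(BJ)/def2-SVP misses the one at ωB97M-V/def2-TZVP by 2.5 kcal/mol; adding the median gives 95.9 kcal/mol and leaves 0.1 kcal/mol: within the allowance.

This step belongs to the 106 steps counted.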